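Notes to self on the chlorofuran plus divinyl ketone cycloaddition, set up as a forecast followed by the calculation. What the forecaster could see: the two drawn reactants, the drawn product, the list of bonds that change, the endo and s-cis labels of the transition state, and the level and medium. What it could not see: any energy, any length, any bond order.

The structures come at the start. Partner A is `Cl[c:2]1[cH:6][cH:9][cH:3]o1`, which bears C2, C3, C6 and C9, and partner B is `C=CC(=O)[CH:8]=[CH2:1]`, which bears C1 and C8. The whole labelled reaction is `Cl[c:2]1o[cH:3][cH:9][cH:6]1.C=CC(=O)[CH:8]=[CH2:1]>>C=CC(=O)[C@@H:8]1[C@H:3]2O[C@:2](Cl)([CH:6]=[CH:9]2)[CH2:1]1`. Reading it off the drawing: C2 carries the chlorine and sits next to the ring oxygen, C3 sits on the other side of that oxygen and carries a hydrogen, and C6 and C9 are the two inner ring carbons. On the ketone, C1 is the terminal methylene carbon of one vinyl arm and C8 is the carbon of that arm attached to the carbonyl group. The second vinyl arm is untouched. C2-C1 forms and C3-C8 forms. C6-C9 rises to a double bond. C1-C8 drops to a single bond. The product is `C=CC(=O)[C@H]1C[C@@]2(Cl)C=C[C@@H]1O2`, with the oxygen as a bridge. The reacting atoms make a ring of six atoms at the saddle point.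

Now the forecast. The forecaster reasoned that the vinyl ketone is polarized, with C1 as its electron-poor end and C8 as its less reactive end. It thought that the unsubstituted furan terminus C3 should be the more nucleophilic one, and it thought that the chlorine on C2 would pull electron density out of the ring. The forecaster judged that the pull of C1 should still make C2-C1 the more advanced bond at the transition state, while C3-C8 was expected to be the longer of the two. The difference between the two guessed lengths was expected to be moderate. On the energy side, the forecaster argued that breaking up the furan ring's conjugation would cost something and that the ketone would be only a moderately activated partner. It reasoned that both new bonds would still be long and that both molecules would be little distorted, so it expected an early transition state.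

On to the optimised saddle point, geometry first. The structure has a single imaginary frequency of 473i cm-1, and the path runs in one stage. For the bond at the chlorine-bearing carbon, the geometry shows a C2-C1 distance of 1.92 Å at the transition state. On this length, the forecast of 2.20 Å for C2-C1 is 0.28 Å longer than the calculated value. The other new bond comes with a C3-C8 distance of 2.47 Å. The forecast of 2.40 Å for C3-C8 is 0.07 Å shorter than the calculated value and counts as a hit. For reference, the end of the path has a C2-C1 distance of 1.56 Å at the product end of the path and a C3-C8 distance of 1.59 Å.

How far along are the bonds? A convention is needed: the bond orders are of Wiberg's kind, in the IAO basis, at B3LYP-D3(BJ)/def2-SVP. Bond by bond, C2-C1 stands at 56% of its change in bond order at the transition state, and C3-C8 stands at 27% of its change in bond order. Over both, on average the two forming bonds stand at 42% of their change in bond order. As to where the saddle point sits on the path, the blind forecast that the transition state would be early does not hold: the saddle point is central.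

Then the energies. Convention for the rest of these notes: unless something else is named, an energy here is an electronic energy at PBE0-D3(BJ)/def2-TZVP on geometries from B3LYP-D3(BJ)/def2-SVP in the gas phase, and a barrier is counted from the separated molecules. The split into parts is worth keeping: the 20.2 kcal/mol of electronic energy to distort partner A, the 11.1 kcal/mol of electronic energy to distort partner B and the electronic interaction energy of -20.1 kcal/mol between them add up to the barrier of 11.2 kcal/mol in electronic energy above the separated molecules at B3LYP-D3(BJ)/def2-SVP in the gas phase. Between the two molecules, the electronic distortion energy of partner A at B3LYP-D3(BJ)/def2-SVP in the gas phase, 20.2 kcal/mol, is larger than that of partner B, 11.1 kcal/mol. The orbital side is also worth a line: the gap from the HOMO of partner B to the LUMO of partner A at B3LYP-D3(BJ)/def2-SVP, 7.0 eV, is larger than the gap from the HOMO of partner A to the LUMO of partner B at B3LYP-D3(BJ)/def2-SVP, 4.0 eV. For the overall change the calculation gives a reaction energy in electronic energy between the separate, relaxed molecules of the two sides at PBE0-D3(BJ)/def2-TZVP//B3LYP-D3(BJ)/def2-SVP in the gas phase that comes to -18.5 kcal/mol. The climb itself comes out as a 10.6 kcal/mol barrier in electronic energy above the separated molecules at PBE0-D3(BJ)/def2-TZVP//B3LYP-D3(BJ)/def2-SVP in the gas phase. With that number in hand, the blind forecast of 19.0 kcal/mol for the barrier in electronic energy above the separated molecules at PBE0-D3(BJ)/def2-TZVP//B3LYP-D3(BJ)/def2-SVP in the gas phase lies 8.4 kcal/mol over the calculated value.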